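Let us put the two reactions side by side and begin with the drawing. The acetyl member is `C[C:3](C)=[O+:8][O-:9].CC(=O)C(C)(C)[SH:2]>>CC(=O)C(C)(C)[S:2][C:3](C)(C)[O:8][OH:9]`. The partner `C[C:3](C)=[O+:8][O-:9]` is the same in both reactions, and it meets `CC(=O)C(C)(C)[SH:2]` in the acetyl member and `CCC(C)(C)[SH:2]` in the ethyl member, giving `CCC(C)(C)[S:2][C:3](C)(C)[O:8][OH:9]` in the latter. We can read the bond changes straight off the structures: C3-S2 forms, O9-H2 forms, S2-H2 breaks, and C3-O8 drops to a single bond. Sulfur gives up its hydrogen to the terminal oxygen and takes C3 as its new neighbour.

Now, where is the one change? In both molecules S2 sits on a carbon with two methyl groups, and the third group on that carbon is acetyl in one and ethyl in the other. That carbon neither gains nor loses a bond. The varied group therefore stands one atom away from S2, on no reacting atom and on no atom next to C3 or O9.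

So we have some open questions. Does a change at that distance reach the barrier? Does it reach the bonds at S2, or the hydrogen on its way to O9? Does it reach C3?

Before any energy, we fix the convention: unless the sentence names something else, read every energy as electronic energy at ωB97M-V/def2-TZVP on geometries from B3LYP-D3(BJ)/def2-SVP in the gas phase and every barrier as measured from the separated molecules. For the barrier, the calculation has this: from the acetyl member to the ethyl member the barrier in electronic energy above the separated molecules at ωB97M-V/def2-TZVP//B3LYP-D3(BJ)/def2-SVP in the gas phase goes up by 3.2 kcal/mol, from -4.3 kcal/mol to -1.1 kcal/mol.

Let us look at each saddle point in turn. The bond orders are of Wiberg's kind, in the IAO basis and the charges are IAO charges, at B3LYP-D3(BJ)/def2-SVP. The transition state is early in both members.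

The group stands on the carbon that carries S2. The bonds to ask about next are the two at sulfur. For these two, at the transition state of the acetyl member, S2-H2 and C3-S2 are about equally far along.

Then comes the hydrogen's arrival at O9. Setting O9-H2 beside S2-H2, at the transition state of the acetyl member, O9-H2 and S2-H2 are about equally far along, and O9-H2 and S2-H2 are about equally far along at the transition state of the ethyl member.

Now we can lay the two saddle points over each other: the two members are about the same in the mean share of their change in bond order that the three forming and breaking bonds have made, the charge on O9, the charge on S2, the charge on H2 and the synchronicity, all at the transition state.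

What about the carbon that receives sulfur? The acetyl member has a charge of 0.36 e on C3 at the transition state of the acetyl member, and the ethyl member has a charge of 0.34 e on C3 at the transition state of the ethyl member.

And where does the step end? The reaction energy in electronic energy between the separate, relaxed molecules of the two sides at ωB97M-V/def2-TZVP//B3LYP-D3(BJ)/def2-SVP in the gas phase for the acetyl member, -40.8 kcal/mol, is lower than that for the ethyl member, -38.7 kcal/mol.

Finally, we write the pair of barriers up once again: the barrier in electronic energy above the separated molecules at B3LYP-D3(BJ)/def2-SVP in the gas phase for the ethyl member, -6.7 kcal/mol, is higher than that for the acetyl member, -10.6 kcal/mol.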